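What sits at the reacting atoms? In `C[C@H:5]([CH:3]=O)/[C:4](N)=[CH:6]\N` an amino group stands on C4 and a second one on C6, and a double bond joins these two carbons; C6 also bears one hydrogen. Next to C4 lies C5, a stereocentre with a methyl group, one hydrogen and a formyl group, whose carbon is C3. The aldehyde carbon C3 bears its oxygen by a double bond and one hydrogen. The carbon skeleton runs from C3 through C5 and C4 to C6, with the methyl carbon as a branch on C5.

Where does the step lead? The reaction as drawn is `C[C@H:5]([CH:3]=O)/[C:4](N)=[CH:6]\N>>C/[CH:5]=[C:4](/N)[C@@H:6](N)[CH:3]=O`. The steps of its class are taken from two public data sets and computed anew: those in which the same pattern of bonds between the same elements forms, breaks and changes in order.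

Which bonds change between the labelled atoms? One bond forms, one breaks, and two change order. C3-C6 forms, a new carbon-carbon bond from the aldehyde carbon to the amino-bearing end of the alkene. C5-C3 breaks, so the formyl group leaves C5 and ends up on C6. C5-C4 rises to a double bond, and C4-C6 drops to a single bond. The carbon-oxygen double bond of the formyl group stands on both sides of the arrow, and so do the bonds from carbon to nitrogen.

What shape do the reacting atoms take on the way? At the saddle point C3, C4, C5 and C6 form a ring of four atoms. Reactant and product, as drawn, are both open chains.

What is new in the product? C6 is now the stereocentre, bearing its amino group, one hydrogen and the formyl group, and the double bond lies between C4 and C5, with the methyl group and one hydrogen on C5.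

Barriers from the minimum at the reactant end of the path, in electronic energy, in the gas phase, on geometries optimised at B3LYP-D3(BJ)/def2-SVP.

The barrier of this step: 44.7 kcal/mol at B3LYP/def2-SVP; 45.1 kcal/mol at B3LYP-D3(BJ)/def2-SVP; the move, +0.4 kcal/mol.

Its class, 808 steps computed alike, has a median of -0.4 kcal/mol for that change, with eight of ten from -1.4 kcal/mol to +0.4 kcal/mol: this step lies at the upper edge of that span.

A small median move, -0.4 kcal/mol: what counts on a next step of this class computed alike is the allowance, 1.0 kcal/mol around the barrier at B3LYP/def2-SVP with the median added: it held in eight of ten or more of these steps.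

For this step too the sum came within the allowance: 44.3 kcal/mol, 0.8 kcal/mol from its barrier at B3LYP-D3(BJ)/def2-SVP; taken as it is, the barrier at B3LYP/def2-SVP misses that at B3LYP-D3(BJ)/def2-SVP by 0.4 kcal/mol; this step is itself among the 808 steps counted.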